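Drawn reaction: `CCC(=O)[C@H:5]1[CH2:7][C:8](=O)[O:6]1>>CCC(=O)[CH:5]=[O:6].O=[C:8]=[CH2:7]`. A propanoyl group and a hydrogen sit on C5, next to the ring oxygen O6; C7 is a methylene, and C8 carries the carbonyl oxygen outside the ring. As drawn, from left to right, this step is a [2+2] cycloreversion of a beta-lactone to a ketene and a carbonyl compound. The left side is one molecule, `CCC(=O)[C@H:5]1[CH2:7][C:8](=O)[O:6]1`, with a four-membered ring of C5, C7, C8 and O6. The right side is two molecules. `CCC(=O)[CH:5]=[O:6]` is the carbonyl compound, with C5 as its aldehyde carbon and O6 as that carbon's oxygen, beside the ketone carbonyl of the propanoyl group. `O=[C:8]=[CH2:7]` is the ketene, with C7 as its methylene end and C8 as its carbonyl carbon. Two bonds break, C7-C5 and O6-C8, both in the ring. No bond joins two atoms that were apart on the left side. C5-O6 rises to a double bond, and C7-C8 rises to a double bond. C5 is a stereocentre on the left side only. A single level serves throughout, B3LYP-D3(BJ)/def2-SVP in the gas phase, for geometries and harmonic frequencies too; the class is one in which one molecule becomes two; for both reaction energies the reactant side's energy is taken off the product side's: a difference between the separate, relaxed molecules of the two sides. In electronic energy the reaction energy is 32.7 kcal/mol, with zero-point energy 27.2 kcal/mol: this step's correction comes to -5.5 kcal/mol. Zero-point energy is what vibrations hold even at absolute zero; two molecules made from one have fewer vibrations together than the one had. For the 8,144 computed steps of whatever class in which one molecule becomes two, the largest with 24 non-hydrogen atoms, the corrections have their median at -3.8 kcal/mol; -5.0 kcal/mol to -2.4 kcal/mol holds four in five; for a step whose class is not counted, that gives: electronic reaction energy less 3.8 kcal/mol, margin 1.4 kcal/mol. The 167 steps counted for this class have their median correction at -5.1 kcal/mol, and four in five of the corrections lie between -5.8 kcal/mol and -4.6 kcal/mol; this step lies inside that range. On a further step of the class the estimate of the reaction energy with zero-point energy is its electronic reaction energy less 5.1 kcal/mol, give or take 0.7 kcal/mol, that range's farthest reach from its median; what the margin covers is the correction's spread, not the error of a reaction energy. On this step, by the count of molecules alone, 32.7 kcal/mol less 3.8 kcal/mol gives 28.9 kcal/mol, 1.7 kcal/mol from the computed 27.2 kcal/mol: outside the count's margin of 1.4 kcal/mol. The class's rule yields 32.7 kcal/mol less 5.1 kcal/mol, that is 27.6 kcal/mol, and leaves 0.4 kcal/mol to the computed 27.2 kcal/mol: inside the class's margin of 0.7 kcal/mol; on this step the class's rule is the closer of the two.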